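Question: for the endo addition of `Cl[C:1]1=[CH:5][CH:9]=[CH:6]C1` to `O=C1[CH:8]=[CH:4]C(=O)C(F)=C1`, how high is the barrier at each of the three levels applied to it, and what are the shifts against the level of the geometry?

At the saddle point the reacting atoms form a ring of six: C1, C5, C9 and C6 from the chlorinated diene, C4 and C8 from the fluorinated quinone. With labels, the step reads `Cl[C:1]1=[CH:5][CH:9]=[CH:6]C1.O=C1C=C(F)C(=O)[CH:4]=[CH:8]1>>O=C1C=C(F)C(=O)[C@H:4]2[C@:1]3(Cl)C[C@@H:6]([CH:9]=[CH:5]3)[C@@H:8]12`. C1 bears the chlorine, and C6 is the other end of the chain of four carbons. C4 and C8 are the two carbons of the quinone double bond that has no fluorine on it. Two new bonds form, C1-C4 and C6-C8. Inside the diene, C1-C5 drops to a single bond, C9-C6 drops to a single bond, and C5-C9 rises to a double bond. In the quinone, C4-C8 drops to a single bond. The product `O=C1C=C(F)C(=O)[C@@H]2[C@H]1[C@@H]1C=C[C@@]2(Cl)C1` holds the chlorine at a bridgehead carbon.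

The stationary points were all optimised at B3LYP-D3(BJ)/def2-SVP in the gas phase; every other level is a single point on those structures. What is open is this: what barrier does each level assign to this one saddle point, and what energy of reaction?

First the convention: unless something else is named, an energy here is an electronic energy at B3LYP-D3(BJ)/def2-SVP in the gas phase, and a barrier is counted from the separated molecules. As for the barriers, with the saddle point and the minima on both sides kept as optimised at B3LYP-D3(BJ)/def2-SVP, the barrier in electronic energy above the separated molecules in the gas phase comes to 2.8 kcal/mol at B3LYP-D3(BJ)/def2-SVP, 7.2 kcal/mol at B3LYP-D3(BJ)/def2-TZVP and 8.2 kcal/mol at ωB97M-V/def2-TZVP.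

Next the energy of reaction, level by level. The geometry's own level yields a reaction energy in electronic energy between the separate, relaxed molecules of the two sides at B3LYP-D3(BJ)/def2-SVP in the gas phase that comes to -25.1 kcal/mol. The second level in the series has a reaction energy in electronic energy between the separate, relaxed molecules of the two sides at B3LYP-D3(BJ)/def2-TZVP//B3LYP-D3(BJ)/def2-SVP in the gas phase that comes to -17.8 kcal/mol. The third level comes out with a reaction energy in electronic energy between the separate, relaxed molecules of the two sides at ωB97M-V/def2-TZVP//B3LYP-D3(BJ)/def2-SVP in the gas phase that comes to -28.7 kcal/mol.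

Now the shifts of the barrier, in the same order of levels. Set against B3LYP-D3(BJ)/def2-SVP, B3LYP-D3(BJ)/def2-TZVP//B3LYP-D3(BJ)/def2-SVP raises the barrier, counted from the separated molecules, by 4.4 kcal/mol, both in electronic energy in the gas phase. Set against B3LYP-D3(BJ)/def2-SVP, ωB97M-V/def2-TZVP//B3LYP-D3(BJ)/def2-SVP raises the barrier, counted from the separated molecules, by 5.4 kcal/mol, both in electronic energy in the gas phase.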